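Let us put the reaction on the board: `c1oc(C(=O)N(c2[c:6]c(-c3nc4c(cc(cn4)-c4ccc(cc4)OC)o3)c(cc2)F)C[CH:1]=[CH2:3])cc1>>c1c2oc(nc2ncc1-c1ccc(OC)cc1)-c1[c:6]2c(ccc1F)N(C[C@@H:1]2[CH2:3])C(c1occc1)=O`. We begin with the neighbours of the labelled atoms. C6 is a ring carbon that carries no hydrogen and has an open valence. On one side it has the ring carbon bearing the amide nitrogen, and on the other the ring carbon bearing the fused heteroaryl group. That nitrogen also carries a furan carbonyl group and a methylene group, and the methylene group is bonded to C1. C1 is the internal alkene carbon, and C3 is the terminal one. Read left to right, the step is a five-membered ring closure by an aryl radical on an allyl group. Between the drawn structures, C1-C6 forms and C3-C1 becomes single, so C3 ends up as a methylene radical.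

The forecaster reasoned that a localized aryl radical would be very reactive, and it expected an early transition state. The forecaster judged attack at the internal carbon less favourable intrinsically, but it reasoned that the short tether would favour this mode. A folded reactant would need little reorganization. The forecaster reasoned that an early transition state would keep the forming bond long, and it thought the tether would compress that bond slightly.

Now we turn to the transition state. The optimised structure shows C1-C6 at 2.43 Å at the saddle point, beside a C3-C1 length of 1.34 Å in the transition state. The guess of 2.30 Å for C1-C6 is 0.13 Å shorter than the calculated value. For comparison, the reactant shows a C3-C1 length of 1.32 Å at the reactant end of the path. In the product we find a C1-C6 length of 1.53 Å in the path's last minimum, beside a C3-C1 distance of 1.49 Å at the path's end.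

How high is the climb? For the energies, the scale is gas-phase electronic energy, from the starting minimum. A neural network potential named OrbMol v2 gave energies and structures. The computation gives a barrier of 1.3 kcal/mol. The blind guess of 6.0 kcal/mol for the barrier lies 4.7 kcal/mol over the calculated value. For the step as a whole, we write down a reaction energy of -37.1 kcal/mol between the two end minima. A single initial conformer stands behind the barrier. The potential aims to copy ωB97M-V/def2-TZVPD.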